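What changes in this molecule when it reacts, and how high is the barrier to that change?

Let us start with the groups, which are in plain view: two neighbouring carbonyl groups and an aryl substituent stand on the ring of `N#Cc1cccc(-c2cccc([C:3]3=[CH:8][C:9](=[O:4])[C:10](=[O:5])[O:2]3)c2)c1>>N#Cc1cccc(-c2cccc([C:3]([CH:8]=[C:9]=[O:4])=[O:2])c2)c1.[C-:10]#[O+:5]`. The step drawn here, read from left to right, is a loss of carbon monoxide from a furan-2,3-dione to an alpha-oxoketene.

Take the reactant `N#Cc1cccc(-c2cccc([C:3]3=[CH:8][C:9](=[O:4])[C:10](=[O:5])[O:2]3)c2)c1` slowly. Its heterocycle has five ring atoms, four carbons and one oxygen. Walking round from the oxygen, you meet O2, C3, C8, C9 and C10, and C10 is bonded back to O2. C3 and C8 share the ring's carbon-carbon double bond. C8 carries one hydrogen as its sole substituent. C3 carries the aryl substituent: a benzene ring with a second benzene ring in a meta position, and that second ring has a cyano group meta to the link between them. C9 is a ketone carbon with O4 on it. C10 bears O5 and stands between O2 and C9: it is the carbonyl carbon of a cyclic ester.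

Now the bonds. Two bonds break and none forms: O2-C10 breaks, and C10-C9 breaks. C10 leaves with O5 on it as carbon monoxide, `[C-:10]#[O+:5]`, and C10-O5, drawn double in the ring, is drawn triple there. The other product, `N#Cc1cccc(-c2cccc([C:3](=[O:2])[CH:8]=[C:9]=[O:4])c2)c1`, is an open chain. O2-C3 rises to a double bond, giving C3 a ketone oxygen beside its aryl substituent. C8-C3 drops to a single bond. C9-C8 rises to a double bond, and C9 now bears O4 and C8 as the ketene unit. The cyano group and both benzene rings are drawn unchanged on both sides of the arrow.

Geometries from B3LYP-D3(BJ)/def2-SVP; on them electronic energies in the gas phase, barriers from the reactant at its lowest located minimum. Between M06-2X/def2-TZVP and ωB97M-V/def2-TZVP this step's barrier moves by -1.2 kcal/mol: from 29.0 kcal/mol to 27.8 kcal/mol. Among the 219 steps of its class computed alike the median move is -1.0 kcal/mol; between -1.5 kcal/mol and -0.4 kcal/mol lie eight of ten: this step lies inside that span. A next step of this class computed alike: its barrier at M06-2X/def2-TZVP plus the class's median, give or take 0.6 kcal/mol, is what to expect at ωB97M-V/def2-TZVP: it held in eight of ten or more of these steps. Tried on this step: 28.0 kcal/mol expected, 27.8 kcal/mol found at ωB97M-V/def2-TZVP: off by 0.2 kcal/mol, inside the allowance.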